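Look at the groups around the reacting atoms in `O=[C:4]([CH:8]=[N+:1]=[N-:9])[CH2:7]Cc1cccc(Cl)c1>>[N:9]#[N:1].O=[C:4]=[CH:8][CH2:7]Cc1cccc(Cl)c1`. As drawn, from left to right, this step is a Wolff rearrangement. What sits at the reacting atoms? C4 is a carbonyl carbon, bonded to its oxygen, to C7 and to C8. C8 carries one hydrogen and the diazo group, N1 and N9, with the positive formal charge on N1 and the negative one on N9. C7 is a methylene carbon, and its other neighbour is a further methylene group that leads to a benzene ring with chlorine meta to the chain. Which bonds change? C7-C4 breaks and C7-C8 forms, which carries C7 and its chain across from C4 to the neighbouring C8. C8-N1 breaks as well, and N1 and N9 leave as dinitrogen, `[N:9]#[N:1]`, with N1-N9 a triple bond. What is new in the organic product, `O=[C:4]=[CH:8][CH2:7]Cc1cccc(Cl)c1`? C4-C8 rises to a double bond, so C4 now bears two double bonds, one to oxygen and one to C8, and C8 bears hydrogen and C7: a ketene. On geometries from B3LYP-D3(BJ)/def2-SVP throughout: electronic energies in the gas phase, with barriers from the reactant at its lowest located minimum. -3.9 kcal/mol: by so much this step's barrier moves from M06-2X/def2-TZVP, 38.2 kcal/mol, to ωB97M-V/def2-TZVP, 34.3 kcal/mol. Eight of ten of the 107 steps of its class computed alike show a move between -4.3 kcal/mol and -3.7 kcal/mol, with a median of -4.0 kcal/mol: this step lies inside that span. In eight of ten or more of these steps the class's median, added to the barrier at M06-2X/def2-TZVP, gave the barrier at ωB97M-V/def2-TZVP to within 0.3 kcal/mol: on a next step of the class computed alike allow for that much. 3.9 kcal/mol is this step's miss with nothing added, 0.1 kcal/mol its miss with the median added (38.2 kcal/mol gives 34.2 kcal/mol, against 34.3 kcal/mol at ωB97M-V/def2-TZVP); the second is within the allowance. This step is itself among the 107 steps counted.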